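`Fc1cccc([N:4]=[N+:9]=[N-:3])c1.C/[CH:1]=[CH:7]/C=O`

To the forecaster the structures suggested a cycloaddition in which an azide would add across the carbon-carbon double bond of an enal and close a triazoline ring through one transition state. The forecaster reasoned that the aldehyde group would draw electron density out of the alkene, so that the methyl-bearing carbon C1 should be the electrophilic end. It reasoned that C7, the carbon carrying the formyl group, would be the nucleophilic alkene carbon. On the azide, the forecaster pictured the terminal nitrogen N3 as the nucleophilic end and the aryl-bearing N4 as the electrophilic and encumbered end, but that polarity is mistaken: in an azide the substituted nitrogen is the nucleophilic end and the terminal nitrogen the electrophilic end. On that mistaken premise, the forecaster judged the pairing of atoms in this regiochemistry to be a mismatch, since the nitrogen it thought nucleophilic would meet the carbon it thought less electrophilic. That supposed mismatch was expected to push the barrier up, and the methyl group on C1 should add to the cost of approach. For the geometry, the forecaster argued that the bond from N3 should be further advanced than the bond from N4, so that the contact to C7 was expected to be the shorter of the two. The forecaster thought both contacts would be clearly engaged yet still removed from their final lengths, and it reasoned that the alkene carbons would be pyramidalised. From this it concluded that the transition state should be central.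

As drawn, partner A is `[N-:3]=[N+:9]=[N:4]c1cccc(F)c1`, which bears N3, N4 and N9, and partner B is `C/[CH:1]=[CH:7]/C=O`, which bears C1 and C7. The labelled reaction is `Fc1cccc([N:4]=[N+:9]=[N-:3])c1.C/[CH:1]=[CH:7]/C=O>>C[C@H:1]1[N:4](c2cccc(F)c2)[N:9]=[N:3][C@@H:7]1C=O`. N4-C1 forms and N3-C7 forms, and the product ring as drawn contains three nitrogen atoms and two carbon atoms. At the saddle point the reacting atoms form a ring of five atoms, with the aldehyde carbonyl group s-cis to the reacting C1-C7 double bond, and the path has a single stage.

The geometry comes before any energy. The optimised saddle point has N4-C1 at 2.08 Å at the transition state, against N4-C1 at 1.47 Å at the product end of the path. On this contact, the blind forecast of 2.35 Å for N4-C1 at the transition state is 0.27 Å longer than the calculated value. The second contact appears with N3-C7 at 2.21 Å, and the ring finally holds N3-C7 at 1.49 Å at the product end of the path. The blind forecast of 2.15 Å for N3-C7 at the transition state is 0.06 Å shorter than the calculated value and counts as a hit. The guess that N3-C7 would be the shorter contact, however, does not hold.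

How far the bonding has come is a question for the bond orders; by bond order is meant the Wiberg bond order in the IAO basis, by charge the IAO charge, at B3LYP-D3(BJ)/def2-SVP. In the calculation, N4-C1 stands at 38% of its change in bond order at the transition state, and N3-C7 stands at 33% of its change in bond order. The bonds of the two partners that change their order respond as well: the analysis shows a bond order of 1.44 for C1-C7, a bond order of 1.39 for N4-N9 and a bond order of 2.11 for N3-N9. For the pair of new bonds, the two forming bonds have made 35% of their change in bond order on average, with a synchronicity of 0.93 at the transition state. As to where the saddle point lies on the path, the blind forecast that the transition state would be central does not hold: the transition state is early.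

The flow of charge between the partners is the next question. By the fragment charges, partner A has taken up 0.03 e of charge at the transition state. Among the frontier orbitals, the gap from the HOMO of partner A to the LUMO of partner B at B3LYP-D3(BJ)/def2-SVP, 4.8 eV, is smaller than the gap from the HOMO of partner B to the LUMO of partner A at B3LYP-D3(BJ)/def2-SVP, 5.6 eV.

Now the energies: energies are given in electronic energy at M06-2X/def2-TZVP//B3LYP-D3(BJ)/def2-SVP in the gas phase, unless something else is named, and a barrier is counted from the complex of the two partners. The cost of bending each molecule into its shape at the saddle point is one part of the climb, and here the electronic distortion energy of partner A at B3LYP-D3(BJ)/def2-SVP in the gas phase, 20.3 kcal/mol, is larger than that of partner B, 8.5 kcal/mol. Set against that cost, the computed structure shows an electronic interaction energy of -16.7 kcal/mol between the two distorted partners at the transition state at B3LYP-D3(BJ)/def2-SVP in the gas phase. The ring closure ends with a reaction energy of -19.9 kcal/mol in electronic energy between the minima at the two ends of the path at M06-2X/def2-TZVP//B3LYP-D3(BJ)/def2-SVP in the gas phase. The choice of functional and basis enters the climb itself: keeping the structures of the saddle point and of the minima on both sides as B3LYP-D3(BJ)/def2-SVP gave them, the barrier in electronic energy above the complex of the two partners in the gas phase is 17.6 kcal/mol at B3LYP-D3(BJ)/def2-SVP, 20.2 kcal/mol at B3LYP-D3(BJ)/def2-TZVP, 22.5 kcal/mol at ωB97M-V/def2-TZVP, 22.3 kcal/mol at ωB97X-D/6-311+G(d,p) and 24.7 kcal/mol at M06-2X/def2-TZVP. Regarding the height of that climb, the blind forecast of 25.0 kcal/mol for the barrier in electronic energy above the complex of the two partners at M06-2X/def2-TZVP//B3LYP-D3(BJ)/def2-SVP in the gas phase lies 0.3 kcal/mol over the calculated value and counts as a hit.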